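`c1ccc([N-:1][N+:3]#[CH:4])cc1.FC(F)(F)[C:8]#[N:5]`

Notes to self on what "the barrier" of this step can mean.

Reading the two molecules first. N1 carries the phenyl ring and the formal negative charge. N3, next to it, carries the formal positive charge and a triple bond to C4, and C4 bears one hydrogen. In the partner, C8 carries the trifluoromethyl group and a triple bond to N5, and it has no hydrogen.

The reaction as drawn: `c1ccc([N-:1][N+:3]#[CH:4])cc1.FC(F)(F)[C:8]#[N:5]>>FC(F)(F)[c:8]1[n:1](-c2ccccc2)[n:3][cH:4][n:5]1`

As drawn, from left to right, this step is a 1,3-dipolar cycloaddition of a nitrile imine to a nitrile.

Two bonds form: C4-N5 and N1-C8. The phenyl ring stays on N1, the trifluoromethyl group stays on C8, and C4 keeps its hydrogen. In the product N3 stands between N1 and C4, and N5 stands between C4 and C8. The product has a five-membered ring.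

So what is open? How high is the barrier of this step? Which kind of energy does a given number belong to? From which zero is it counted? And where does the step end up in energy?

The convention for these notes comes first: barriers are counted from the separated molecules; unless something else is named they are given in electronic energy, in the gas phase, at ωB97M-V/def2-TZVP//B3LYP-D3(BJ)/def2-SVP. For this step the calculation gives a barrier in electronic energy above the separated molecules at ωB97M-V/def2-TZVP//B3LYP-D3(BJ)/def2-SVP in the gas phase that comes to 4.3 kcal/mol.

Now through the kinds of energy, one at a time. With the zero-point term included, the step has a barrier in electronic energy with zero-point energy above the separated molecules at ωB97M-V/def2-TZVP//B3LYP-D3(BJ)/def2-SVP in the gas phase that comes to 5.2 kcal/mol. The enthalpy entry is a barrier in enthalpy above the separated molecules at ωB97M-V/def2-TZVP//B3LYP-D3(BJ)/def2-SVP in the gas phase that comes to 4.9 kcal/mol.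

The free energy of activation is the difference in Gibbs free energy between the transition state and the chosen starting point, and it is the quantity that goes into a rate constant.

The harmonic treatment gives a barrier in free energy (harmonic, 1 atm) above the separated molecules at ωB97M-V/def2-TZVP//B3LYP-D3(BJ)/def2-SVP in the gas phase that comes to 17.2 kcal/mol. Treating the low modes after Grimme gives a barrier in free energy (low modes after Grimme, 1 atm) above the separated molecules at ωB97M-V/def2-TZVP//B3LYP-D3(BJ)/def2-SVP in the gas phase that comes to 18.2 kcal/mol. Then the standard state. The harmonic entry for it is a barrier in free energy (harmonic, 1 M) above the separated molecules at ωB97M-V/def2-TZVP//B3LYP-D3(BJ)/def2-SVP in the gas phase that comes to 15.3 kcal/mol. The Grimme entry is a barrier in free energy (low modes after Grimme, 1 M) above the separated molecules at ωB97M-V/def2-TZVP//B3LYP-D3(BJ)/def2-SVP in the gas phase that comes to 16.3 kcal/mol.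

Next question: what about the zero itself? The step also has a barrier in electronic energy above the complex of the two partners at ωB97M-V/def2-TZVP//B3LYP-D3(BJ)/def2-SVP in the gas phase that comes to 9.4 kcal/mol. For the same saddle point, the free-energy entry is a barrier in free energy (low modes after Grimme, 1 M) above the complex of the two partners at ωB97M-V/def2-TZVP//B3LYP-D3(BJ)/def2-SVP in the gas phase that comes to 11.7 kcal/mol.

How far apart do the two zeros lie? Counted from the complex of the two partners the barrier in electronic energy at B3LYP-D3(BJ)/def2-SVP in the gas phase is 7.1 kcal/mol higher than counted from the separated molecules. Keep basis-set superposition in mind: with a double-zeta basis, partners that sit close use each other's basis functions, so the complex and the saddle point both come out a few kcal/mol too low relative to the separated molecules.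

Last question: where does the step lead? The path spans a -79.7 kcal/mol reaction energy in electronic energy between the minima at the two ends of the path at B3LYP-D3(BJ)/def2-SVP in the gas phase. The step has a -84.3 kcal/mol reaction energy in electronic energy between the minima at the two ends of the path at ωB97M-V/def2-TZVP//B3LYP-D3(BJ)/def2-SVP in the gas phase.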